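Exam question: starting from the structures in `CCO[CH2:7][C:8][N:1](C)C>>CCO/[CH:7]=[CH:8]\[N:1](C)C`, which bonds change, where does the transition state lie, and how high is the barrier on the way from left to right?

H7-C8 has to form and H7-C7 has to break. The step drawn here, read from left to right, is a 1,2-shift of hydrogen in a singlet carbene. On the left, C7 carries the ethoxy oxygen, C8 and two hydrogens, one of which is H7. C8 is the carbene carbon of the left-hand structure. It has only two neighbours, C7 and N1, and N1 carries two methyl groups. On the right, C7 keeps the oxygen and one hydrogen, while C8 carries N1 and the former H7. C7-C8 rises to a double bond. The ethyl group on the oxygen and the two methyl groups on N1 are drawn alike on both sides. H7 is therefore the one atom that changes its carbon, and it passes between two bonded neighbours, C7 and C8. The oxygen stays on C7 and N1 stays on C8 from left to right. C7 loses one hydrogen and C8 gains one, and the count of atoms stays the same on both sides.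

Energies need a convention: unless something else is named, an energy here is an electronic energy at B3LYP-D3(BJ)/def2-SVP in the gas phase, and a barrier is counted from the minimum at the reactant end of the path. For the bonds, by bond order is meant the Wiberg bond order in the IAO basis, by charge the IAO charge.

The atom to follow along the path is H7. Where does the transition state lie? The transition state lies at 48% of the stretch of the path in which the bonds change. H7-C8 and H7-C7 are the bonds to look at there: at 48% of the stretch of the path in which the bonds change the electronic energy at B3LYP-D3(BJ)/def2-SVP in the gas phase is 21.9 kcal/mol above the minimum at the reactant end of the path, with H7-C8 at 1.35 Å (bond order 0.42), H7-C7 at 1.35 Å (0.45).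

How high is the barrier to reach it? The climb comes to a barrier of 21.9 kcal/mol in electronic energy above the minimum at the reactant end of the path at B3LYP-D3(BJ)/def2-SVP in the gas phase. Beside it stands a barrier of 23.8 kcal/mol in electronic energy above the minimum at the reactant end of the path at ωB97M-V/def2-TZVP//B3LYP-D3(BJ)/def2-SVP in the gas phase.

How far have the bond changes come at the transition state? Judged by how far the bond changes have come at the transition state, 47% on average (under 40% early, over 60% late), the transition state is central; the per cent of the stretch says where it lies on the way, which is another measure. The path has a single stage.

The next bonds to look at are again those of H7. What do H7-C8 and H7-C7 look like past the saddle point? At 96% of the stretch of the path in which the bonds change the electronic energy at B3LYP-D3(BJ)/def2-SVP in the gas phase is 6.3 kcal/mol below the minimum at the reactant end of the path, with H7-C8 at 1.13 Å (bond order 0.88), H7-C7 at 1.79 Å (0.05). The point at 96% of that stretch is not the path's end: its energy stands 27.4 kcal/mol above the minimum at the product end of the path. The step comes out with a -33.7 kcal/mol reaction energy in electronic energy between the minima at the two ends of the path at B3LYP-D3(BJ)/def2-SVP in the gas phase.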